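The forecaster pictured a ring of six reacting atoms in which a methyl group and a hydrogen change partners. The reaction is `[H]/N=C/[C:9](N)([OH:4])[CH3:2].O=[C:3]=[NH:6]>>[H]/N=C/[C:9](N)=[O:4].O=[C:3]([NH2:6])[CH3:2]`. In the reactant `[H]/N=C/[C:9](N)([OH:4])[CH3:2]` the carbon C9 bears an amino group, an imine carbon, the hydroxyl oxygen O4 and the methyl carbon C2. The partner `O=[C:3]=[NH:6]` offers the carbon C3 and the nitrogen N6. Between reactants and products C2-C9 breaks and C2-C3 forms. H4-O4 breaks and N6-H4 forms. In the product `[H]/N=C/[C:9](N)=[O:4]` C9-O4 is drawn as a double bond, and in `O=[C:3]([NH2:6])[CH3:2]` C3-N6 is drawn as a single bond.

The forecaster reasoned that an unactivated methyl carbon handed between two carbons would be forced into a nearly five-coordinate arrangement with poor orbital overlap, so it expected a very high barrier. It thought that some features would soften this: the amino group on C9 should donate into the developing carbonyl, the imine substituent should conjugate with it, and the isocyanate carbon should be strongly electrophilic. For the geometry, the forecaster assumed that both carbon-carbon distances around the methyl group would be stretched alike, as it thought usual for methyl transfers, and it guessed C2-C3 from that. The proton transfer was expected to be the easy component. The forecaster argued that loss of the proton would make O4 alkoxide-like and that this would push the methyl group out. It reasoned further that N6 would become basic as the isocyanate bends, so H4 should sit largely on N6 at the transition state. The forecaster judged that the energy released would pull the transition state one way and that the advanced proton would pull it the other, and it concluded that the transition state would look central.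

The saddle point and the energies are the RGD1 data set's: electronic energies at B3LYP-D3/TZVP in the gas phase, each side as the set optimised it, each molecule on its own. The set assigned the saddle point to this reaction with a trained classifier and reports no path followed from it at a DFT level. Bond orders (Wiberg, IAO basis) and IAO charges are ours, at B3LYP-D3(BJ)/def2-SVP on the set's geometries.

At the methyl carbon, the optimised saddle point has a C2-C3 distance of 2.37 Å at the transition state and a C2-C9 distance of 2.35 Å. On the new carbon-carbon contact, the forecast of 2.10 Å for C2-C3 was 0.27 Å too short. The bond orders of the two contacts of C2 are a bond order of 0.25 for C2-C3 and a bond order of 0.31 for C2-C9. The hydrogen comes next: the same structure shows an N6-H4 distance of 1.60 Å and an H4-O4 distance of 1.02 Å. The forecast of 1.10 Å for N6-H4 was 0.50 Å too short. For the two bonds that break, the bond order of H4-O4 at the transition state, 0.66, is larger than that of C2-C9, 0.31. The two bonds that only change their order are described by a bond order of 1.19 for C9-O4 at the transition state and a bond order of 1.70 for C3-N6.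

How far has each bond come? For the methyl group, C2-C9 has made 68% of its change in bond order, and C2-C3 has made 26% of its change in bond order. For the hydrogen, H4-O4 has made 24% of its change in bond order, and N6-H4 has made 22% of its change in bond order. Over all of them, on average the four forming and breaking bonds stand at 35% of their change in bond order. As to the look of the transition state, the blind forecast that the transition state would be central does not hold: the saddle point is early.

The energies remain. The two products give a reaction energy that comes to -20.9 kcal/mol. The way back has a reverse barrier above the separate products that comes to 73.8 kcal/mol. In the forward direction the calculation finds a barrier above the separate reactants that comes to 52.9 kcal/mol. Here the blind forecast of 62.0 kcal/mol for the barrier was 9.1 kcal/mol too high. A second calculation, at the more reliable ωB97M-V/def2-TZVP//B3LYP-D3(BJ)/def2-SVP and with each molecule at its lowest located minimum, gives this step a forward barrier of 63.4 kcal/mol.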